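The bonds to be made and changed carry their atom labels in the reaction as drawn: `C[N-:7][N+:5]#[C:9]C(F)(F)F.COC(=O)O[CH:2]=[CH2:4]>>COC(=O)O[C@@H:2]1[N:7](C)[N:5]=[C:9](C(F)(F)F)[CH2:4]1`. The step drawn here, read from left to right, is a 1,3-dipolar cycloaddition of a nitrile imine to an alkene.

The nitrile imine `C[N-:7][N+:5]#[C:9]C(F)(F)F` offers three reacting atoms in a chain, N7, N5 and C9. N7 carries the formal negative charge and a methyl group. N5 carries the formal positive charge and stands between N7 and C9, joined to C9 by a triple bond. C9 bears a trifluoromethyl group. The alkene `COC(=O)O[CH:2]=[CH2:4]` is vinyl methyl carbonate, and its double bond joins C2 and C4. C2 carries one hydrogen and an oxygen of the carbonate group, which ends in a methoxy group. C4 is a methylene end with two hydrogens.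

Two bonds form in this step. The new bond C9-C4 joins the carbon bearing the trifluoromethyl group to the methylene end of the alkene. The new bond N7-C2 joins the methylated nitrogen to the alkene carbon bearing the oxygen. C9-N5 drops to a double bond, and C4-C2 drops to a single bond. No atom leaves, and the formal charges on N7 and N5 are absent from the product as drawn.

The product `COC(=O)O[C@H:2]1[CH2:4][C:9](C(F)(F)F)=[N:5][N:7]1C` holds a new five-membered ring of three carbons and two nitrogens. In it C9 keeps the trifluoromethyl group, N7 keeps its methyl group, C4 is a ring methylene, and C2 keeps its hydrogen and the carbonate oxygen and is drawn as a stereocentre of one configuration.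

Electronic energies in the gas phase, barriers from the complex of the two partners; both levels on geometries from B3LYP-D3(BJ)/def2-SVP. The two molecules first bind to a complex that lies 4.0 kcal/mol below them at M06-2X/def2-TZVP; from the separated molecules the saddle point stands at 6.6 kcal/mol: the barriers here count from the complex, where the climb starts. -1.2 kcal/mol: by so much this step's barrier moves from M06-2X/def2-TZVP, 10.6 kcal/mol, to ωB97M-V/def2-TZVP, 9.4 kcal/mol. The class's own record, 285 steps computed alike: a median move of -1.0 kcal/mol, eight of ten from -1.4 kcal/mol to -0.5 kcal/mol: this step lies inside that span. The barrier at M06-2X/def2-TZVP with the class's median added came within 0.5 kcal/mol of the barrier at ωB97M-V/def2-TZVP in eight of ten or more of these steps: allow for as much on a next step of the class. On this step itself 10.6 kcal/mol with the median added gives 9.6 kcal/mol, 0.2 kcal/mol from the 9.4 kcal/mol at ωB97M-V/def2-TZVP: within that allowance; taken as it is, the barrier at M06-2X/def2-TZVP misses that at ωB97M-V/def2-TZVP by 1.2 kcal/mol; this step is one of the 285 steps counted.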